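Here is the step as drawn: `C/[CH:2]=[CH:3]/[CH2:7][CH2:8]/[CH:5]=[CH:4]/c1cccc(Cl)c1>>C[C@@H:2]([CH:3]=[CH2:7])[C@H:4](c1cccc(Cl)c1)[CH:5]=[CH2:8]`. On the left, C2 carries a methyl group and C4 carries a phenyl ring with a chlorine at the meta position. The chlorine stands on that ring, and no bond to it changes. C2 is doubly bonded to C3, and C4 is doubly bonded to C5. Between these two double bonds lie C7 and C8, two plain methylene carbons, joined to each other by a single bond.

Now compare the right-hand side. C2 and C4 are bonded to each other, and the link between C7 and C8 is gone, so C2-C4 forms and C7-C8 breaks. C3-C7 rises to a double bond, and so does C8-C5. C2-C3 drops to a single bond, and so does C5-C4. The methyl group and the aryl ring now stand on neighbouring stereocentres, and each of those carbons also holds a vinyl group.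

The step drawn here, read from left to right, is a Cope rearrangement.

At the saddle point, C2, C3, C7, C8, C5 and C4 form a ring of six atoms, in a boat shape. That saddle point and the minima on both sides were optimised at B3LYP-D3(BJ)/def2-SVP, in the gas phase. Every other level here is a single point on those geometries.

As a synthetic chemist, I have two questions. How high is the barrier to this reorganisation, and what is the energy difference between its two ends? And how far do those numbers differ from one level to the next?

For the energies, unless something else is named, barriers are counted from the reactant at its lowest located minimum and given in electronic energy, in the gas phase, at B3LYP-D3(BJ)/def2-SVP. The optimisation level itself gives a barrier of 39.2 kcal/mol in electronic energy above the reactant at its lowest located minimum at B3LYP-D3(BJ)/def2-SVP in the gas phase. For the whole step, the calculation has a 7.7 kcal/mol reaction energy in electronic energy between the reactant and the product, each at its lowest located minimum at B3LYP-D3(BJ)/def2-SVP in the gas phase.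

Take B3LYP/6-31G(d) next. Its single points give a barrier of 46.3 kcal/mol in electronic energy above the reactant at its lowest located minimum at B3LYP/6-31G(d)//B3LYP-D3(BJ)/def2-SVP in the gas phase. Across the whole step, they give a 12.4 kcal/mol reaction energy in electronic energy between the reactant and the product, each at its lowest located minimum at B3LYP/6-31G(d)//B3LYP-D3(BJ)/def2-SVP in the gas phase. With B3LYP-D3(BJ)/def2-SVP as the reference, B3LYP/6-31G(d)//B3LYP-D3(BJ)/def2-SVP gives a barrier, counted from the reactant at its lowest located minimum, that is 7.1 kcal/mol higher, in electronic energy in the gas phase.

Then comes ωB97X-D/def2-TZVP, a different functional and basis set from the two before it. Here the saddle point carries a barrier of 47.6 kcal/mol in electronic energy above the reactant at its lowest located minimum at ωB97X-D/def2-TZVP//B3LYP-D3(BJ)/def2-SVP in the gas phase. The two ends of the step are then separated by a 6.1 kcal/mol reaction energy in electronic energy between the reactant and the product, each at its lowest located minimum at ωB97X-D/def2-TZVP//B3LYP-D3(BJ)/def2-SVP in the gas phase. With B3LYP-D3(BJ)/def2-SVP as the reference, ωB97X-D/def2-TZVP//B3LYP-D3(BJ)/def2-SVP gives a barrier, counted from the reactant at its lowest located minimum, that is 8.4 kcal/mol higher, in electronic energy in the gas phase.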